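`C[C:6]1=[C:3](c2c(F)c(F)c(F)c(F)c2F)[CH2:5][C:8](=O)[O:4][CH2:2]1>>C[C:6]([C:3](c1c(F)c(F)c(F)c(F)c1F)=[CH2:5])=[CH2:2].O=[C:8]=[O:4]`

`CC(=O)O[C:3]1=[C:6](C)[CH2:2][O:4][C:8](=O)[CH2:5]1>>CC(=O)O[C:3]([C:6](C)=[CH2:2])=[CH2:5].O=[C:8]=[O:4]`

As drawn, from left to right, either reaction is a retro-hetero-Diels-Alder loss of carbon dioxide from a 3,6-dihydro-2-pyranone to a diene.

The pentafluorophenyl member and the acetoxy member start from the same six-membered ring, a cyclic ester of five carbons and one oxygen. Going round it, the carbonyl carbon C8 carries the ring oxygen O4, O4 is bonded to the methylene carbon C2, C2 to C6, C6 is double-bonded to C3, C3 is bonded to the methylene carbon C5, and C5 is bonded back to C8. C6 bears a methyl group in both members. Two ring bonds break, C5-C8 and C2-O4, and no new bond forms between atoms that were apart. In the same step C5-C3 rises to a double bond, C6-C2 rises to a double bond, O4-C8 rises to a double bond, and C3-C6 drops to a single bond. The one group that is changed sits on C3: the pentafluorophenyl member has a pentafluorophenyl ring bonded there through a carbon, the acetoxy member an acetoxy group bonded through its ester oxygen. C3 is an end of neither breaking bond; it stands next to C5, an end of C5-C8, and it carries both C5-C3 and C3-C6. Each member gives two products. One is carbon dioxide, made of C8, O4 and the carbonyl oxygen. The other is a diene with methylene ends C2 and C5, in which C6 keeps the methyl group and C3 keeps the changed group.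

The barriers are given at B3LYP-D3(BJ)/def2-SVP, in the gas phase, all of them; the geometries come from B3LYP-D3(BJ)/def2-SVP for both kinds of energy, the harmonic frequencies from the same level; the zero of both barriers is the reactant at its lowest located minimum; no lower barrier is named where the two lie within 1.0 kcal/mol; 298.15 K and 1 atm, ideal gas, are the conditions of the free energies.

The barriers in electronic energy are 42.8 kcal/mol for the pentafluorophenyl member and 39.4 kcal/mol for the acetoxy member; the gap is 3.4 kcal/mol, and the lower barrier is the acetoxy member's.

In free energy one finds a barrier of 40.4 kcal/mol for the pentafluorophenyl member and of 37.3 kcal/mol for the acetoxy member; the gap is 3.1 kcal/mol, and the lower barrier is the acetoxy member's.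

With the change of the kind of energy the pentafluorophenyl member's barrier moves by -2.4 kcal/mol and the acetoxy member's by -2.1 kcal/mol; taken as the acetoxy member's barrier less the pentafluorophenyl member's, the gap is -3.4 kcal/mol in electronic energy and -3.1 kcal/mol in free energy, a move of 0.3 kcal/mol.

Taking the counted pairs of the class together, 387 pairs of 306 reactions, the median size of a barrier's move is 2.1 kcal/mol, that of a gap's move 0.5 kcal/mol; 1.1 kcal/mol or less is the move of eight gaps in ten; where the gap is called in electronic energy, in 267 pairs, the order holds in free energy in 242, turns in 1 and is too close to call in 24; the count takes in this pair too.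

For a further pair of this class, take the gap in electronic energy as the estimate of the gap in free energy, usually to within 1.1 kcal/mol; a barrier by itself moves by 2.1 kcal/mol in the median, at least twice as far as a gap (0.5 kcal/mol); none of these numbers says how accurate the harmonic treatment is.

Worked on this pair: a move of 0.3 kcal/mol, within the allowance of 1.1 kcal/mol; the acetoxy member has the lower barrier in electronic energy and in free energy alike: the order holds.

How often such an estimate holds was counted on some computed cases of the class; for further cases it may hold less often.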